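What barrier does the step `c1nc2[nH]c(nc2[c:2]([O-:1])n1)-c1cscn1.Fc1ccc([CH2:3][Br:9])cc1>>c1cc(ccc1[CH2:3][O:1][c:2]1c2c(ncn1)[nH]c(n2)-c1ncsc1)F.[Br-:9]` have, and how long are O1-C3 and C3-Br9 at its transition state? A forecaster could see the structures and the bonds that change, and it could see no computed number. The substrate bears its formal negative charge on O1, which is bonded to the ring carbon C2, and a thiazole ring is attached to its fused ring system. The fluorobenzyl bromide carries Br9 on the methylene carbon C3. O1-C3 forms and C3-Br9 breaks, and Br9 appears in the products as bromide.

What happens here is an SN2 attack on an alkyl halide by an aryloxide.

The forecaster reasoned that O1 was a fairly weak nucleophile for an anion because its charge was spread over the ring nitrogens and the fused ring system. It reasoned that the thiazole ring withdrew further charge. That should raise the barrier above that of a simple alkoxide and slightly above that of a plain phenoxide. The forecaster thought C3 was an excellent substitution centre. It argued that the aromatic ring would conjugate with the orbital developing at C3. The forecaster assumed that the para fluorine had little net effect and that bromide was a very good leaving group. It weighed these effects against each other to reach its figure for the barrier. The forecaster expected the step to give off energy, and it pictured a transition state somewhat early to central. Such a transition state should have C3-Br9 stretched from its reactant length and O1-C3 long.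

Both geometries and energies come from OrbMol v2 (a neural network potential). The scale is gas-phase electronic energy, from the partners' complex, unless noted.

The calculated step has a 13.6 kcal/mol barrier. The blind forecast of 13.0 kcal/mol for the barrier was 0.6 kcal/mol too low. A single starting conformer underlies the barrier.

The next question is the bonding at the transition state. GFN2-xTB supplied charges and Wiberg bond orders. The saddle point carries an O1-C3 bond order of 0.28 at the saddle, a C3-Br9 bond order of 0.50 and an O1-C2 bond order of 1.45.

Now the lengths. For the forming bond, the optimised structures have an O1-C3 distance of 1.46 Å at the product end of the path and O1-C3 at 2.07 Å in the transition state. The guess of 2.02 Å for O1-C3 ended up 0.05 Å too short. For the breaking bond, the calculation places C3-Br9 at 1.98 Å in the path's first minimum and C3-Br9 at 2.46 Å at the saddle point. The guess of 2.35 Å for C3-Br9 was 0.11 Å too short. The potential was fitted to ωB97M-V in def2-TZVPD.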